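Question: for the addition of `C/C=C\O` to `N=C=O` giving `[H]/N=C1/OC(O)C1C`, how high is the barrier, and what happens to that number when the level of theory is changed while the optimised structures are kept?

Answer. Start from the drawn structures, `C/[CH:6]=[CH:5]\O.N=[C:7]=[O:4]>>[H]/N=[C:7]1/[O:4][CH:5](O)[CH:6]1C`. In the enol, C5 carries the hydroxyl group and one hydrogen, and C6 carries the methyl group and one hydrogen; the two carbons are joined by a double bond. In the second molecule, C7 stands between the nitrogen, which bears a hydrogen, and O4, with a double bond drawn to each. The product is a four-membered ring made of C7, O4, C5 and C6, with the imine nitrogen left outside it on C7, the hydroxyl group still on C5 and the methyl group still on C6.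

Reading reactants against product gives the bond changes. C6-C7 forms and C5-O4 forms. C5-C6 drops to a single bond, and C7-O4 drops to a single bond as well. The nitrogen keeps its double bond to C7. At the saddle point the reacting atoms form a ring of four atoms.

The saddle point and the minima on both sides were optimised at B3LYP-D3(BJ)/def2-SVP; every other level is a single point on those structures. For the energies one convention applies: what follows is electronic energy at B3LYP-D3(BJ)/def2-SVP in the gas phase wherever nothing else is named, with each barrier counted from the separated molecules.

How high is the barrier at the level of the optimisation? The calculation finds a barrier in electronic energy above the separated molecules at B3LYP-D3(BJ)/def2-SVP in the gas phase that comes to 38.1 kcal/mol.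

What does the same functional and basis set give once the dispersion correction is left off? Here the result is a barrier in electronic energy above the separated molecules at B3LYP/def2-SVP//B3LYP-D3(BJ)/def2-SVP in the gas phase that comes to 42.9 kcal/mol. Set against the starting value, in electronic energy in the gas phase, the change from B3LYP-D3(BJ)/def2-SVP to B3LYP/def2-SVP//B3LYP-D3(BJ)/def2-SVP raises the barrier, counted from the separated molecules, by 4.8 kcal/mol.

Which value comes with the next level, where functional and basis set both change? The single points yield a barrier in electronic energy above the separated molecules at M06-2X/def2-TZVP//B3LYP-D3(BJ)/def2-SVP in the gas phase that comes to 43.1 kcal/mol. As a difference, in electronic energy in the gas phase, the change from B3LYP-D3(BJ)/def2-SVP to M06-2X/def2-TZVP//B3LYP-D3(BJ)/def2-SVP raises the barrier, counted from the separated molecules, by 5.0 kcal/mol.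

What remains is the third single-point level. It returns a barrier in electronic energy above the separated molecules at ωB97M-V/def2-TZVP//B3LYP-D3(BJ)/def2-SVP in the gas phase that comes to 41.2 kcal/mol. Against the level of the optimisation, in electronic energy in the gas phase, the change from B3LYP-D3(BJ)/def2-SVP to ωB97M-V/def2-TZVP//B3LYP-D3(BJ)/def2-SVP raises the barrier, counted from the separated molecules, by 3.1 kcal/mol.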